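Reading `CN=[C:8]=[N:3]C.N#Cc1cccc([C:6](=[O:4])[OH:7])c1>>C/N=[C:8](/[NH:3]C)[O:4][C:6](c1cccc(C#N)c1)=[O:7]`, groups at the reacting atoms: N3 bears a methyl group and a double bond to C8; C8 is the central carbon of the carbodiimide, with a second nitrogen on its other side, also methyl-bearing and drawn double-bonded to it; C6 is the carboxyl carbon, attached to a benzene ring that carries a cyano group meta to it; O4 is the carbonyl oxygen; O7 is the hydroxyl oxygen and bears H7.

As drawn, from left to right, this step is an addition of a carboxylic acid to a carbodiimide over a ring of six, giving the O-acylisourea.

Left side: two molecules, dimethylcarbodiimide and meta-cyanobenzoic acid. Right side: one molecule holding every atom of both, with the acid unit attached through oxygen to the carbon that was the centre of the carbodiimide. No atom bears a formal charge on either side. Two bonds are new on the product side, C8-O4 and N3-H7. One bond is gone, O7-H7: H7 passes from O7 to N3. N3-C8 drops to a single bond, and N3 ends up with three partners: its methyl group, the former H7 and C8. O4-C6 drops to a single bond, and C6-O7 rises to a double bond. The two oxygens of the acid unit have traded roles as drawn: O7 is the carbonyl oxygen of the product, and O4 is the bridging oxygen between C6 and C8. C8 has three partners in the product: O4, N3 and the unlabelled nitrogen, to which it is drawn double-bonded. C6 has O4, O7 and the benzene ring.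

Reaction energies are differences between the separate, relaxed molecules of the two sides; the comparison is of electronic energies in the gas phase; one set of geometries, optimised at B3LYP-D3(BJ)/def2-SVP, serves both levels. The reaction energy of this step is -17.5 kcal/mol at M06-2X/def2-TZVP, -18.5 kcal/mol at ωB97M-V/def2-TZVP; the shift is -1.0 kcal/mol. Over 49 counted steps of this class, the median shift is -1.0 kcal/mol and eight of ten fall between -1.3 kcal/mol and -0.8 kcal/mol; among those counted, this step lies inside that span. With a further step of this class in hand, its reaction energy at M06-2X/def2-TZVP less 1.0 kcal/mol stands for the one at ωB97M-V/def2-TZVP, give or take 0.3 kcal/mol (how far the span above reaches from its median); such a margin covers the move from one level to the other and says nothing of the error left at the second. On this step -17.5 kcal/mol less 1.0 kcal/mol gives -18.5 kcal/mol, which is the value computed at ωB97M-V/def2-TZVP to the tenth.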